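In `C[C:1][N:2](C)C.CC[SiH3:5]>>CC[SiH2:5][C@@H:1](C)[N:2](C)C`, which of the two new bonds at C1 gets going first, the one to silicon or the one to hydrogen? As drawn, from left to right, this step is an insertion of a singlet carbene into the Si-H bond of a hydrosilane. Partner A is `C[C:1][N:2](C)C`, which bears C1 and N2, and partner B is `CC[SiH3:5]`, which bears Si5 and H5.

Start with what you can read off the drawing. C1 carries just two bonds, one to a methyl group and one to N2, and N2 carries two methyl groups of its own. Si5 carries an ethyl group and three hydrogens, and H5 is one of those hydrogens. Now count the changes. C1-Si5 forms, C1-H5 forms, and Si5-H5 breaks, so the same carbon ends up with both new bonds and H5 changes owner. All three bonds run among just three atoms: C1, Si5 and H5. Keep those atoms in view from here on. The drawing leaves several things open. Does silicon bind to carbon while H5 still sits on silicon? Which partner hands electrons to which? And what does each partner pay to be bent into shape?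

A word on terms before we measure progress: the bond orders are of Wiberg's kind, in the IAO basis and the charges are IAO charges, at B3LYP-D3(BJ)/def2-SVP.

Let us follow the atoms along the path. It opens with Si5-H5 at 1.49 Å at the reactant end of the path. The saddle point has lengths of 2.02 Å for C1-Si5 and 1.87 Å for C1-H5 and 1.63 Å for Si5-H5 at the transition state. The path closes with C1-Si5 at 1.92 Å at the product end of the path and C1-H5 at 1.12 Å.

How far has each bond come? C1-Si5 has covered 67% of the way to its product bond order at the transition state, while C1-H5 has covered 28% of the way to its product bond order. Si5-H5 has covered 41% of the way to its product bond order. Where does that place the transition state? This is a central transition state, and the three forming and breaking bonds have made 45% of their change in bond order on average at the transition state.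

And the sequence? Along the path the bonds change in one stage. Along the path C1-H5 lags behind C1-Si5, and along the path Si5-H5 and C1-H5 change together. What does the motion across the saddle look like? The structure has a single imaginary frequency of 224i cm-1, and of the stretching of the three forming and breaking bonds in the imaginary mode, C1-H5 makes up 73%.

Now the electrons. Which way do they run? Partner A has given up 0.15 e of charge at the transition state, and partner B has taken up 0.15 e of charge at the transition state. What do the frontier orbitals say? The gap from the HOMO of partner B to the LUMO of partner A at B3LYP-D3(BJ)/def2-SVP, 8.5 eV, is larger than the gap from the HOMO of partner A to the LUMO of partner B at B3LYP-D3(BJ)/def2-SVP, 5.7 eV.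

How high, then, is the barrier? Unless something else is named, barriers are counted from the separated molecules and given in electronic energy, in the gas phase, at B3LYP-D3(BJ)/def2-TZVP//B3LYP-D3(BJ)/def2-SVP. The calculation gives a 1.0 kcal/mol barrier at B3LYP-D3(BJ)/def2-TZVP//B3LYP-D3(BJ)/def2-SVP in the gas phase, in electronic energy, above the separated molecules. Beside it stands a 4.7 kcal/mol barrier at B3LYP-D3(BJ)/def2-TZVP//B3LYP-D3(BJ)/def2-SVP in the gas phase, in electronic energy, above the complex of the two partners.

What does bending cost each partner? The electronic distortion energy of partner A at B3LYP-D3(BJ)/def2-SVP in the gas phase, 3.4 kcal/mol, is smaller than that of partner B, 19.2 kcal/mol. Once bent, the two partners meet with an electronic interaction energy of -22.9 kcal/mol between the two distorted partners at the transition state at B3LYP-D3(BJ)/def2-SVP in the gas phase.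

Where does the step end? The calculation arrives at a -52.3 kcal/mol reaction energy at B3LYP-D3(BJ)/def2-TZVP//B3LYP-D3(BJ)/def2-SVP in the gas phase, in electronic energy, between the separate, relaxed molecules of the two sides.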